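How far, and which way, is the barrier of this reaction corrected, and what margin suits a further reaction of its class?

The ring of atoms in which the bonds change can be read from the reaction as drawn: `CS[C:1](=[S:9])[O:7][C@@H:2](CC#N)[CH3:5]>>CS[C:1]([SH:9])=[O:7].N#CC[CH:2]=[CH2:5]`. As drawn, from left to right, this step is a Chugaev elimination. At the saddle point the reacting atoms form a ring of six atoms: C1, S9, H5, C5, C2 and O7, in that order around the ring.

Take the reactant on its own, `CS[C:1](=[S:9])[O:7][C@H:2]([CH3:5])CC#N`. C1 is the carbon of a dithiocarbonate group: it carries S9 by a double bond, O7 by a single bond, and a methylthio group by a single bond. O7 links C1 to C2. C2 is a secondary carbon and a stereocentre as drawn, with one hydrogen of its own. Its two carbon neighbours are C5, a methyl carbon, and a methylene carbon that bears the cyano group. H5 is one of the three hydrogens on C5. The methylthio group and the cyano group stand outside the six atoms and keep their bonds.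

Each neighbouring pair in that ring is a bond that changes. At one end, H5-S9 forms, O7-C1 rises to a double bond and C1-S9 drops to a single bond, which gives `CS[C:1](=[O:7])[SH:9]`: C1 now bears a carbonyl oxygen, a thiol sulfur and the methylthio group. At the other end, H5-C5 breaks, C2-O7 breaks and C5-C2 rises to a double bond, which gives `C=CCC#N`, a separate molecule with a terminal alkene.

B3LYP-D3(BJ)/def2-SVP, gas phase, for energies, geometries and harmonic frequencies alike; in this class one molecule passes through the saddle point, and both barriers count from the reactant at its lowest located minimum. Zero-point energy is what a molecule's vibrations keep at absolute zero; a barrier takes in its change from starting point to saddle point. A correction of -4.5 kcal/mol leads from 39.7 kcal/mol in electronic energy to 35.2 kcal/mol with zero-point energy. 109 reactions counted for the class: a median correction of -4.5 kcal/mol, four in five between -5.2 kcal/mol and -3.6 kcal/mol. What to try on a further reaction of the class: take off 4.5 kcal/mol, allow a margin of 0.9 kcal/mol; at least four cases in five stayed inside that. 39.7 kcal/mol less 4.5 kcal/mol leaves 35.2 kcal/mol; computed: 35.2 kcal/mol; the gap, 0.0 kcal/mol, lies inside the margin.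

How often such an estimate holds was counted on some computed cases of the class; for further cases it may hold less often.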